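`C[C:8](=[CH:5]/N)/[C:4](N)=[CH:9]/O`

The forecaster thought first of a ring closure: the chain of four carbons from C5 through C8 and C4 to C9 would bring its two ends into contact. The starting compound is `C[C:8](=[CH:5]/N)/[C:4](N)=[CH:9]/O`, and the ring compound is `C[C:8]1=[C:4](N)[C@H:9](O)[C@@H:5]1N`. As drawn, C9-C5 forms, and the four reacting atoms make up the new ring. C4-C8 rises to a double bond. C4-C9 drops to a single bond, and C8-C5 drops to a single bond as well. An amino group stands on C5, another on C4, a hydroxyl group on C9 and a methyl group on C8.

What would such a closure cost? The forecaster reasoned that the amino and hydroxyl groups, all joined to the double bonds of the open chain, should hold the open form down in energy. It reasoned that the groups on C5 and C9 would end on saturated ring carbons and could no longer share their lone pairs. The forecaster concluded that the closure should run against the energy. It thought that the forward barrier would be the reverse barrier with that energy difference on top, and it expected the step to stay costly.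

Where on the path would the saddle point lie? The forecaster argued that a closure that costs energy should have a transition state like the ring compound. It therefore expected a late saddle point, and it guessed the distance between C5 and C9 there on that assumption.

What does the geometry say? The calculation places C9-C5 at 2.22 Å at the transition state, and it gives C9-C5 at 1.59 Å at the product end of the path. On the course of the path, the path runs in one stage.

How far have the bonds changed at the saddle point? A word on the measures: the bond orders are of Wiberg's kind, in the IAO basis and the charges are IAO charges, at B3LYP-D3(BJ)/def2-SVP. The calculation finds a C9-C5 bond order of 0.46 at the transition state, and C9-C5 has made 49% of its change in bond order. Around the rest of the ring it gives a C4-C9 bond order of 1.26, a C4-C8 bond order of 1.43 and a C8-C5 bond order of 1.27. The two ends of the chain carry -0.03 e on C9 and -0.03 e on C5.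

How high is the climb? For what comes now, energies are given in electronic energy at M06-2X/def2-TZVP//B3LYP-D3(BJ)/def2-SVP in the gas phase, unless something else is named, and a barrier is counted from the minimum at the reactant end of the path. The calculation gives a barrier of 42.6 kcal/mol in electronic energy above the minimum at the reactant end of the path at M06-2X/def2-TZVP//B3LYP-D3(BJ)/def2-SVP in the gas phase. For the whole step it gives a reaction energy of 6.9 kcal/mol in electronic energy between the minima at the two ends of the path at M06-2X/def2-TZVP//B3LYP-D3(BJ)/def2-SVP in the gas phase.

Now the guesses, one at a time. On the distance between the chain ends: the blind forecast of 2.12 Å for C9-C5 at the transition state came out 0.10 Å too short, which counts as a hit. On the place of the saddle point along the path: the blind forecast that the transition state would be late does not hold: the saddle point is central. On the height of the climb: the blind forecast of 40.0 kcal/mol for the barrier in electronic energy above the minimum at the reactant end of the path at M06-2X/def2-TZVP//B3LYP-D3(BJ)/def2-SVP in the gas phase came out 2.6 kcal/mol too low.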